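Let us start at the board with the bonds in `C1CC(/[CH:9]=[CH:6]/[CH:2]=[CH:11]\[CH:7]=[CH:4]/[CH:3]=[CH2:5])C1>>C1CC([C@@H:9]2[CH2:5]\[CH:3]=[CH:4]/[CH:7]=[CH:11]\[CH:2]=[CH:6]/2)C1`. One bond has to be made: C5-C9 forms, and it joins the methylene end of the chain to the carbon that carries the four-membered ring. No bond has to be broken outright. The double bonds of the chain move instead: C5-C3, C4-C7, C11-C2 and C6-C9 each drop to a single bond, while C3-C4, C7-C11 and C2-C6 each rise to a double bond. The product carries an eight-membered ring beside the four-membered one. C9 now bears a hydrogen, the four-membered ring, C5 and C6.

So what are we asking? How high is the saddle point between these two structures? And once we have a height, what happens to it as we change the kind of energy we quote?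

The step drawn here, read from left to right, is an 8 pi electrocyclic ring closure of an octatetraene. The barrier is counted from the lowest conformer of the tetraene; the reactant end of the computed path is a coiled form of the chain that lies above that conformer, so a height counted from that end is smaller and is not the barrier of the reaction.

We need a convention on the board before we write a height: energies are given in electronic energy at ωB97M-V/def2-TZVP//B3LYP-D3(BJ)/def2-SVP in the gas phase and a barrier is counted from the reactant at its lowest located minimum, unless something else is named. The climb to the saddle point comes out as a 15.7 kcal/mol barrier at ωB97M-V/def2-TZVP//B3LYP-D3(BJ)/def2-SVP in the gas phase, in electronic energy, above the reactant at its lowest located minimum. What happens when we count the vibrational ground state? With zero-point energy included, the calculation has a 16.4 kcal/mol barrier at ωB97M-V/def2-TZVP//B3LYP-D3(BJ)/def2-SVP in the gas phase, in electronic energy with zero-point energy, above the reactant at its lowest located minimum.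

Next we move to thermal quantities. The enthalpy of activation is the enthalpy of the transition state minus that of the reactant, both taken at one temperature. For our closure, that quantity stands as a 15.4 kcal/mol barrier at ωB97M-V/def2-TZVP//B3LYP-D3(BJ)/def2-SVP in the gas phase, in enthalpy, above the reactant at its lowest located minimum.

Which height appears once we pass to free energy? The harmonic treatment delivers an 18.8 kcal/mol barrier at ωB97M-V/def2-TZVP//B3LYP-D3(BJ)/def2-SVP in the gas phase, in free energy (harmonic, 1 atm), above the reactant at its lowest located minimum. The barrier, counted from the reactant at its lowest located minimum, rises by 3.1 kcal/mol when free energy (harmonic, 1 atm) takes the place of electronic energy at B3LYP-D3(BJ)/def2-SVP in the gas phase. And what about the low vibrational modes? Their separate treatment leaves us with an 18.0 kcal/mol barrier at ωB97M-V/def2-TZVP//B3LYP-D3(BJ)/def2-SVP in the gas phase, in free energy (low modes after Grimme, 1 atm), above the reactant at its lowest located minimum.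

The standard state comes last on our board. The harmonic route now gives an 18.8 kcal/mol barrier at ωB97M-V/def2-TZVP//B3LYP-D3(BJ)/def2-SVP in the gas phase, in free energy (harmonic, 1 M), above the reactant at its lowest located minimum. The low-mode route gives an 18.0 kcal/mol barrier at ωB97M-V/def2-TZVP//B3LYP-D3(BJ)/def2-SVP in the gas phase, in free energy (low modes after Grimme, 1 M), above the reactant at its lowest located minimum.

Where does the step lead once the saddle point is passed? The step has a reaction energy of -23.2 kcal/mol at ωB97M-V/def2-TZVP//B3LYP-D3(BJ)/def2-SVP in the gas phase, in electronic energy, between the minima at the two ends of the path. The closure shows a reaction energy of -18.4 kcal/mol at B3LYP-D3(BJ)/def2-SVP in the gas phase, in electronic energy, between the minima at the two ends of the path.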